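In `C[N:2]1[C:4](=[O:8])[C:1](=O)[CH:7]=[C:5]1c1ccccc1Cl>>C/[N:2]=[C:5](\c1ccccc1Cl)[CH:7]=[C:1]=O.[C-:4]#[O+:8]` the reactant carries a methyl group on N2 and a chlorophenyl group on C5, with the chlorine on the ring carbon next to the one bonded to C5. C4, the other ring neighbour of N2, bears the carbonyl oxygen O8, and C1, joined to C4, bears a second carbonyl oxygen. C7 carries one hydrogen and links C1 to C5, with a double bond drawn to C5. The ring of the reactant holds five atoms, one of them nitrogen. In this step two bonds of the ring break, N2-C4 and C4-C1, and C4 departs with O8 as carbon monoxide, the second product. C4-O8 rises to a triple bond, and N2-C5 rises to a double bond. C1-C7 rises to a double bond, and C7-C5 drops to a single bond. The ring is now an open chain: C1 bears double bonds to its oxygen and to C7, a ketene unit at one end of the chain, and N2 is an imine nitrogen at the other.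

A card (the numbers of one class's reactions, counted together) of this reaction's class rests on 37 reactions that we have computed ourselves; each is, as drawn, a loss of carbon monoxide from a pyrrole-2,3-dione to an imidoylketene; these reactions all start from a 1-methylpyrrole-2,3-dione with an aryl or hetaryl group at position 5 and hydrogen, a methyl group or chlorine at position 4. The setting: electronic energy, ωB97M-V/def2-TZVP//B3LYP-D3(BJ)/def2-SVP, the gas phase; a barrier is measured from the minimum at the reactant end of the path. With 47.3 kcal/mol as their median, eight of ten of the card's barriers fall between 43.7 kcal/mol and 47.9 kcal/mol. Estimating each member by the median of all the others gives a mean absolute error of 0.9 kcal/mol, and 86% of the members come out within two kcal/mol. For this reaction the estimate, the median of the other members, is 47.3 kcal/mol. This reaction's barrier from the calculation itself is 43.3 kcal/mol. Held against the range that eight in ten of the card's barriers fill, this barrier lies under its lower end. The estimate is 4.0 kcal/mol too high; this miss is larger than the card's mean error, 0.9 kcal/mol. At the saddle point, for N2-C4 the card's middle eight tenths run from 2.08 Å to 2.16 Å, the card's estimate is 2.13 Å, the calculated length 2.08 Å; for C4-C1 the card's middle eight tenths run from 2.27 Å to 2.31 Å, the card's estimate is 2.30 Å, the calculated length 2.29 Å.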